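`COC(=O)[C:9]1=[C:8](c2ccoc2)[C@H:7]2O[C@@H:4]1[CH:1]=[CH:2]2`

C7-C2 and C4-C1 are the two bonds that have to break in `COC(=O)[C:9]1=[C:8](c2ccoc2)[C@H:7]2O[C@@H:4]1[CH:1]=[CH:2]2>>COC(=O)[c:9]1[c:8](-c2ccoc2)[cH:7]o[cH:4]1.[CH:2]#[CH:1]`. As drawn, from left to right, this step is a retro-Diels-Alder loss of an alkyne from a 7-oxanorbornadiene to a furan.

The reactant is a bicyclic frame with two carbon bridgeheads, C4 and C7. Three bridges run between them: a single oxygen atom, the pair C1 and C2, and the pair C8 and C9. C1-C2 and C8-C9 are both drawn as double bonds. Each bridgehead carries one hydrogen, and C1 and C2 carry one hydrogen each. C8 carries a furan ring, attached through a ring carbon that is not bonded to the oxygen of that ring. C9 carries a methyl ester, attached through its carbonyl carbon.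

Two molecules stand on the product side. One is acetylene, made up of C1 and C2 and their two hydrogens. The other holds two furan rings joined by a single bond. One of these rings is the substituent from C8, and the other is newly built from C4, C7, C8, C9 and the bridging oxygen, which is bonded to C4 and C7. The methyl ester sits on C9, next to the carbon that links the two rings.

Nothing has to be made between atoms that start apart, since every bond on the product side joins atoms already bonded in the reactant. Written with alternating bonds, the new furan ring changes three bonds: C7-C8 rises to a double bond, C9-C4 rises to a double bond, and C8-C9 drops to a single bond. C1-C2 is drawn as a triple bond in acetylene.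

Only the level of the energy changes: the geometries are those of B3LYP-D3(BJ)/def2-SVP; reaction energies are differences between the separate, relaxed molecules of the two sides; electronic energies in the gas phase are used throughout. At B3LYP-D3(BJ)/def2-SVP this step's reaction energy is 19.8 kcal/mol; at B3LYP-D3(BJ)/def2-TZVP it is 15.6 kcal/mol; that is a shift of -4.2 kcal/mol. For this class (242 counted steps), the median shift is -4.5 kcal/mol, with eight of ten between -6.1 kcal/mol and -3.8 kcal/mol; this step, one of those counted, lies inside that span. On a further step of the class, take 4.5 kcal/mol off the value at B3LYP-D3(BJ)/def2-SVP, and the result estimates its reaction energy at B3LYP-D3(BJ)/def2-TZVP, usually to within 1.6 kcal/mol, that span's farthest reach from its median; it is the shift's spread that the margin measures: how near either level comes to the true value is another matter. For this step the rule yields 19.8 kcal/mol less 4.5 kcal/mol, that is 15.3 kcal/mol; the value computed at B3LYP-D3(BJ)/def2-TZVP is 15.6 kcal/mol, a gap of 0.3 kcal/mol, inside the margin.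

How often such an estimate holds was counted on some computed cases of the class; for further cases it may hold less often.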